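Problem as set. Take the rearrangement `C=[C:4](C)[C:2]1(N)OO[C:9](=O)[O:6]1>>C=[C:4](C)[C:9](=O)OO[C:2](N)=[O:6]`, in which a five-membered ring opens to a chain. How high is the barrier, and where between the two sides does the transition state sit? The convention for the answer: unless something else is named, an energy here is an electronic energy at B3LYP-D3/TZVP in the gas phase, and a barrier is counted from the reactant as the data set optimised it on its own. The energies are the RGD1 data set's own, at B3LYP-D3/TZVP; the set assigned the saddle point to this reaction with a trained classifier and reports no path followed from it at a DFT level; bond orders and charges are ours, at B3LYP-D3(BJ)/def2-SVP on the data set's geometries. The data set lists this step in the opposite direction: the side told here as the reactant is the one that it lists as the product, and the barrier told here is counted from the data set's own energies of the saddle point and of that side.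

Solution, beginning with what the drawings show. In the reactant `C=[C:4](C)[C:2]1(N)OO[C:9](=O)[O:6]1`, C2 is a ring carbon with four single bonds: to the amino group, to C4 of the isopropenyl group, to one peroxide oxygen and to the ring oxygen O6. C9 is the ring carbonyl carbon, bonded to O6 and to the other peroxide oxygen. In the product `C=[C:4](C)[C:9](=O)OO[C:2](N)=[O:6]` the peroxide link is intact, C4 is bonded to C9, and O6 is the carbonyl oxygen on C2.

The bookkeeping comes next. C2-C4 breaks. C9-O6 breaks, and the ring opens with it. C9-C4 forms. C2-O6 rises to a double bond. The four reacting atoms C2, C4, C9 and O6 form a four-membered ring at the saddle point, so the isopropenyl carbon has a contact to both carbons there.

Now what one would expect from the structures alone. The forecaster reasoned that the amino group on C2 should push electron density toward the new carbonyl and so assist the release of C9 from O6. It thought the alkenyl group should migrate readily, since its double bond could bridge and spread charge on the migrating carbon. Against that, the forecaster argued that the four-centre geometry and the loss of a carbon-carbon bond at a tetrahedral carbon should be costly. The forecaster judged that ring opening and two carbonyl groups should stabilise the product, and it weighed that in when it guessed the height. For the geometry it expected both breaking bonds to be strongly stretched.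

The first question is the height. The calculation gives a barrier of 67.6 kcal/mol in electronic energy at B3LYP-D3/TZVP in the gas phase (above the reactant as the data set optimised it on its own). On the barrier: the blind forecast of 28.0 kcal/mol for the barrier in electronic energy at B3LYP-D3/TZVP in the gas phase (above the reactant as the data set optimised it on its own) lies 39.6 kcal/mol under the calculated value.

The second question is the balance between the two sides. The calculation gives a reaction energy in electronic energy at B3LYP-D3/TZVP in the gas phase (between the molecules of the two sides, each as the data set optimised it on its own) that comes to -17.9 kcal/mol. For the way back it gives a reverse barrier of 85.6 kcal/mol in electronic energy at B3LYP-D3/TZVP in the gas phase (above the product as the data set optimised it on its own).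

The third question is the geometry of the four-membered ring. The saddle point shows lengths of 2.00 Å for C2-C4 and 1.52 Å for C9-O6 and 1.90 Å for C9-C4 at the transition state. On the carbon-carbon bond that breaks: the forecast of 2.05 Å for C2-C4 is 0.05 Å longer than the calculated value and counts as a hit. On the carbon-oxygen bond that breaks: the forecast of 1.95 Å for C9-O6 is 0.43 Å longer than the calculated value.

The fourth question is how much bonding each contact carries. A note on terms: by bond order is meant the Wiberg bond order in the IAO basis, by charge the IAO charge, at B3LYP-D3(BJ)/def2-SVP on the data set's geometries. The calculation finds C2-C4 with a bond order of 0.40 at the transition state and C9-C4 with a bond order of 0.46, which describes C4 held between its two carbon partners. On the two breaking bonds: the bond order of C2-C4 at the transition state, 0.40, is smaller than that of C9-O6, 0.70. The new carbonyl appears as C2-O6 with a bond order of 1.08 at the transition state. As shares of the change between the two sides: C2-C4 has made 58% of its change in bond order, C9-O6 has made 34% of its change in bond order, and C9-C4 has made 48% of its change in bond order. Averaged, the three forming and breaking bonds have made 47% of their change in bond order on average, and this is a central transition state.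

A look at the charges closes my notes on this ring. The two carbons carry 0.54 e on C2 at the transition state and 0.58 e on C9. The calculation puts -0.11 e on C4 and -0.41 e on O6.

Answer: a barrier of 67.6 kcal/mol in electronic energy at B3LYP-D3/TZVP in the gas phase (above the reactant as the data set optimised it on its own); a central transition state.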